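`C1CC[CH2:2][C:7](C2CC2)([N+:9](=[O:5])[O-:1])C1`

Start with what sits where on the drawn nitroalkane. C7 is a carbon of a six-membered ring, and it carries two groups besides its ring neighbours: a nitro group and a cyclopropyl group. The nitro group is N9 with its two oxygens, O1 and O5. Next to C7 in the ring stands C2, a methylene carbon, and one of its two hydrogens is named H2.

The reaction as drawn is `C1CC[CH2:2][C:7](C2CC2)([N+:9](=[O:5])[O-:1])C1>>[O:5]=[N:9][OH:1].C1CC[CH:2]=[C:7](C2CC2)C1`. As drawn, from left to right, this step is a five-centre loss of nitrous acid from a nitroalkane.

Reading across the arrow, H2 moves from C2 to O1, so H2-O1 forms and H2-C2 breaks. C7-N9 breaks as well, so the nitrogen and both oxygens go off as one small molecule. C2-C7 rises to a double bond in the remaining ring, and the cyclopropyl group stays on C7. The two products are `[O:5]=[N:9][OH:1]` and `[CH:2]1=[C:7](C2CC2)CCCC1`. H2 sits on C2, and O1 sits on N9, which is bonded to C7, so the atoms that take part run in a chain from H2 through C2, C7 and N9 to O1.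

Two notes on the numbers from here on. The bond orders are of Wiberg's kind, in the IAO basis and the charges are IAO charges. Unless something else is named, an energy here is an electronic energy at B3LYP-D3(BJ)/def2-SVP in the gas phase and a barrier is counted from the minimum at the reactant end of the path.

Three bonds are worth following along the path: C7-N9, H2-C2 and H2-O1. In the calculation, once 23% of the stretch of the path in which the bonds change lies behind, the electronic energy at B3LYP-D3(BJ)/def2-SVP in the gas phase has come to 18.1 kcal/mol above the minimum at the reactant end of the path; H2-O1 measures 2.13 Å (bond order 0.02), H2-C2 measures 1.10 Å (0.91), C7-N9 measures 1.93 Å (0.57).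

Where on the path is the top of the climb? The transition state lies at 81% of the stretch of the path in which the bonds change. The climb comes out as a 42.2 kcal/mol barrier at B3LYP-D3(BJ)/def2-SVP in the gas phase, in electronic energy, above the minimum at the reactant end of the path. Beside it stands a 44.9 kcal/mol barrier at ωB97M-V/def2-TZVP//B3LYP-D3(BJ)/def2-SVP in the gas phase, in electronic energy, above the minimum at the reactant end of the path.

Do H2-C2 and H2-O1 change together, or one after the other? Along the path H2-C2 and H2-O1 change together. How does C7-N9 stand against these two at the top? At the transition state, H2-O1 is less advanced than C7-N9, and at the transition state, H2-C2 is less advanced than C7-N9. How far have the three forming and breaking bonds come at that point? The three forming and breaking bonds have made 60% of their change in bond order at the transition state, on average: by that measure (under 40% early, over 60% late) it is central; where it lies on the way, in per cent of the stretch, is another measure.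

Then look once more at H2-O1, H2-C2 and C7-N9, past the top. Once 99% of the stretch of the path in which the bonds change lies behind, the electronic energy at B3LYP-D3(BJ)/def2-SVP in the gas phase has come to 30.0 kcal/mol above the minimum at the reactant end of the path; H2-O1 measures 1.00 Å (bond order 0.74), H2-C2 measures 1.78 Å (0.09), C7-N9 measures 2.41 Å (0.04). The point at 99% of that stretch is not the path's end: its energy stands 12.9 kcal/mol above the minimum at the product end of the path. The full step has a 17.1 kcal/mol reaction energy at B3LYP-D3(BJ)/def2-SVP in the gas phase, in electronic energy, between the minima at the two ends of the path.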